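How high is the barrier of this step, how long are the forming and the breaking bond at the transition state, and where on the path does that transition state stand? The forecaster could see the structures and the bonds that change, and it could see no number of the calculation. The step as drawn is `COC(=O)c1ccc(/[CH:2]=[CH:3]/[O:6][CH2:1][CH:5]=[CH2:8])cc1>>COC(=O)c1ccc([C@H:2]([CH2:8][CH:5]=[CH2:1])[CH:3]=[O:6])cc1`. The step drawn here, read from left to right, is a Claisen-type [3,3]-sigmatropic rearrangement of an allyl vinyl or allyl aryl ether, sulfide or amine.

In the reactant, O6 links C3 of the vinyl unit to C1 of the allyl unit, and C2 carries the aryl ring with the ester group. C2-C8 forms and O6-C1 breaks. C3-O6 rises to a double bond and C2-C3 drops to a single bond. C1-C5 rises to a double bond and C5-C8 drops to a single bond. O6 ends as the oxygen of an aldehyde. The reacting atoms C2, C3, O6, C1, C5 and C8 form a ring of six atoms at the transition state, and its shape is a boat.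

A boat ring should suffer eclipsing between the two fragments and poorer orbital alignment than a chair. The forecaster concluded that the barrier should stand above that of a chair for an unsubstituted parent. The forecaster judged that the aryl group would lose conjugation as C2 became tetrahedral. It reasoned that delocalisation at the transition state would win part of this back. The forecaster thought that the ester group would make the ring a slightly better acceptor of that density. The net change in the barrier should be small, in the forecaster's view. The forecaster pictured the breaking carbon-oxygen bond as stretched and the forming carbon-carbon bond as the longer of the two. That forming bond should be a little longer in the boat, and the aryl group should favour a looser structure. The forecaster expected breaking and forming to have come about equally far, so that the transition state should be central.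

The calculation locates a saddle point with a single imaginary frequency of 364i cm-1. The path has a single stage. The bond that forms is computed with C2-C8 measuring 1.53 Å at the product end of the path. The optimised geometry also has C2-C8 measuring 2.46 Å at the transition state; the forecast of 2.35 Å for C2-C8 was 0.11 Å too short, which counts as a hit. The bond that breaks starts from O6-C1 measuring 1.42 Å at the reactant end of the path. Next along the path comes O6-C1 measuring 2.02 Å at the transition state. The forecast of 1.95 Å for O6-C1 was 0.07 Å too short, which counts as a hit.

Lengths alone leave open how far each bond has come. By bond order is meant the Wiberg bond order in the IAO basis, by charge the IAO charge, at B3LYP-D3(BJ)/def2-SVP. The two bonds in question stand with C2-C8 with a bond order of 0.25 at the transition state and O6-C1 with a bond order of 0.35. Around the ring the computed structure holds C3-O6 with a bond order of 1.47 and C2-C3 with a bond order of 1.41. It also holds C1-C5 with a bond order of 1.42 and C5-C8 with a bond order of 1.55. C2-C8 has made 25% of its change in bond order, and O6-C1 has made 63% of its change in bond order. Breaking has thus come further than forming, whereas the forecaster expected the two to have come about equally far. On average the two forming and breaking bonds stand at 44% of their change in bond order. The blind forecast that the transition state would be central holds: the saddle point is central. Along the path C2-C8 lags behind O6-C1. The motion across the saddle point comes next. C2-C8 makes up 37% of the stretching of the two forming and breaking bonds in the imaginary mode, and O6-C1 makes up 63% of the stretching of the two forming and breaking bonds in the imaginary mode. The atoms of the breaking bond also carry charges, with a charge of -0.31 e on O6 at the reactant end of the path and a charge of -0.42 e on O6 at the transition state. Its partner has a charge of -0.04 e on C1 at the reactant end of the path and a charge of -0.13 e on C1 at the transition state.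

The energies remain. Energies are given in electronic energy with zero-point energy at ωB97M-V/def2-TZVP//B3LYP-D3(BJ)/def2-SVP in the gas phase, unless something else is named, and a barrier is counted from the minimum at the reactant end of the path. The step as a whole has a reaction energy in electronic energy with zero-point energy between the minima at the two ends of the path at ωB97M-V/def2-TZVP//B3LYP-D3(BJ)/def2-SVP in the gas phase that comes to -14.8 kcal/mol. Continuum media come in next. Going from the gas phase to the SMD (solvation model based on density) continuum model of toluene at B3LYP-D3(BJ)/def2-SVP, in electronic energy, moves the barrier, counted from the reactant at its lowest located minimum, by 0.4 kcal/mol, which counts as about the same. Going from the gas phase to the SMD (solvation model based on density) continuum model of acetonitrile at B3LYP-D3(BJ)/def2-SVP, in electronic energy, moves the barrier, counted from the reactant at its lowest located minimum, by 0.6 kcal/mol, which counts as about the same. Now the height of the barrier in the gas phase. On the geometries optimised at B3LYP-D3(BJ)/def2-SVP, the saddle point's and those of the minima on both sides, the barrier in electronic energy with zero-point energy above the minimum at the reactant end of the path in the gas phase comes to 27.8 kcal/mol at B3LYP-D3(BJ)/def2-SVP, 34.4 kcal/mol at M06-2X/6-311+G(d,p), 29.8 kcal/mol at PBE0-D3(BJ)/def2-TZVP, 32.7 kcal/mol at ωB97X-D/6-311+G(d,p) and 34.0 kcal/mol at ωB97M-V/def2-TZVP. The blind forecast of 37.0 kcal/mol for the barrier in electronic energy with zero-point energy above the minimum at the reactant end of the path at ωB97M-V/def2-TZVP//B3LYP-D3(BJ)/def2-SVP in the gas phase was 3.0 kcal/mol too high.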